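`CC[C:2](C)=[N+:4]=[N-:6].CC[C:8]#[CH:9]`

A methyl and an ethyl group sit on C2, the carbon end of the diazo unit in `CC[C:2](C)=[N+:4]=[N-:6]`, while in `CC[C:8]#[CH:9]` an ethyl group sits on the alkyne carbon C8 and a hydrogen on the alkyne carbon C9. The product side holds one molecule, `CC[C@@:2]1(C)[N:4]=[N:6][C:8](CC)=[CH:9]1`. As drawn, from left to right, this step is a 1,3-dipolar cycloaddition of a diazo compound to an alkyne.

On the left, C2 is doubly bonded to N4, the central nitrogen, which bears a formal positive charge, and the terminal nitrogen N6 bears a formal negative charge. C8 and C9 are joined by a triple bond. On the right, neither nitrogen bears a formal charge. Two bonds are new on the product side: C2-C9 forms between the diazo carbon and the hydrogen-bearing alkyne carbon, and N6-C8 forms between the terminal nitrogen and the ethyl-bearing alkyne carbon. As drawn, no bond is gone altogether. C2-N4 drops to a single bond, and C9-C8 is a double bond on the product side. The product contains a five-membered ring of three carbons and two nitrogens. The ethyl group on C8 now stands on a ring atom bonded to N6, and the methyl and ethyl groups on C2 stand on a ring atom bonded to C9. C2 is drawn as a stereocentre in the product, with one configuration specified.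

Both reaction energies are differences between the separate, relaxed molecules of the two sides, product side less reactant side; the geometries, the harmonic frequencies and the energies all come from one level, B3LYP-D3(BJ)/def2-SVP in the gas phase; throughout this class two molecules become one; 298.15 K, every species an ideal gas at 1 atm. A correction of +18.7 kcal/mol leads from this step's reaction energy of -57.1 kcal/mol in electronic energy to -38.4 kcal/mol in free energy. +15.5 kcal/mol is the entropy term by itself: two freely moving molecules have become one, which trades translation and rotation for vibration; beside the entropy term stands +3.2 kcal/mol of zero-point energy and thermal enthalpy. Class aside, over 22,021 computed steps in which two molecules become one, none larger than 28 non-hydrogen atoms, the median correction is +18.1 kcal/mol, four in five from +16.1 kcal/mol to +19.7 kcal/mol; so a step of no known class is estimated by its electronic reaction energy plus 18.1 kcal/mol, with 2.0 kcal/mol as the margin. That margin comes from the classes counted, most of them cycloadditions, and does not hold for every class: many steps that join two molecules add only about 15 kcal/mol. In this class by itself 479 steps are counted: a median correction of +17.6 kcal/mol, with four in five from +15.8 kcal/mol to +19.3 kcal/mol; the step told here stands inside that range. The finer rule puts the reaction energy in free energy of a further step of the class at its electronic reaction energy plus 17.6 kcal/mol, margin 1.8 kcal/mol (how far that range reaches from its median); a margin here is on the correction alone, not on the reaction energy's own accuracy. For this step the count of molecules alone leads to -39.0 kcal/mol, the calculation to -38.4 kcal/mol: a gap of 0.6 kcal/mol, inside the count's margin of 2.0 kcal/mol. By the class's rule the estimate is -57.1 kcal/mol plus 17.6 kcal/mol, or -39.5 kcal/mol: a gap of 1.1 kcal/mol to the computed -38.4 kcal/mol, inside that rule's margin of 1.8 kcal/mol; on this step the rule by the count of molecules is the closer of the two.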